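What does it cost to split `CCC(=O)[C@H:5]1[CH2:2][C:4](=O)[O:7]1` into `CCC(=O)C=O` and `C=C=O`, and what does the transition state look like?

Let us go slowly, and begin with what a forecaster could see before any calculation was consulted, and what stayed hidden. In view were the structures, the bonds that change, the level and the medium. Hidden was every number: no energy, no length, no bond order. So look at the drawing. The reactant is a four-membered lactone with a propanoyl group on the ring. Going round the ring you meet C2, C4, O7 and C5. C2 is a methylene, C4 is the carbonyl carbon of the lactone, and C5 carries one hydrogen and the propanoyl group. The whole change, with the reacting atoms labelled, is `CCC(=O)[C@H:5]1[CH2:2][C:4](=O)[O:7]1>>CCC(=O)[CH:5]=[O:7].O=[C:4]=[CH2:2]`. Two bonds break, C2-C5 and O7-C4, so the ring is cut across. C2-C4 rises to a double bond in the ketene, and C5-O7 rises to a double bond in the new aldehyde carbonyl. The propanoyl group comes along unchanged.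

The forecaster reasoned that the entire cost of the step would lie in loosening two single bonds, repaid only in part by the new double bonds. It reasoned that fragmentations of unactivated small lactones should be slow, and it guessed a figure for the barrier from there. The forecaster expected the two bonds to stretch out of step. It thought that O7 could hold a partial negative charge and that C4 could carry acyl-cation character. It argued that the propanoyl carbonyl would pull electron density from C5 and discourage a cation there. The forecaster expected C2-C5 to be stretched the furthest, with O7-C4 lagging behind, and it guessed a length for each. It expected both bonds to be still clearly in contact at the transition state, and it concluded that the transition state would be central.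

Now the calculation, starting with the energies. The level is ωB97X-D/def2-TZVP//B3LYP-D3(BJ)/def2-SVP in the gas phase and the energies are given in electronic energy, unless something else is named; a barrier is counted from the minimum at the reactant end of the path. For the whole step the calculation arrives at a barrier of 60.7 kcal/mol in electronic energy above the minimum at the reactant end of the path at ωB97X-D/def2-TZVP//B3LYP-D3(BJ)/def2-SVP in the gas phase. The blind forecast of 46.0 kcal/mol for the barrier in electronic energy above the minimum at the reactant end of the path at ωB97X-D/def2-TZVP//B3LYP-D3(BJ)/def2-SVP in the gas phase lies 14.7 kcal/mol under the calculated value. Next comes a reaction energy in electronic energy between the minima at the two ends of the path at ωB97X-D/def2-TZVP//B3LYP-D3(BJ)/def2-SVP in the gas phase that comes to 29.8 kcal/mol.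

Turn now to the two ring bonds, taking the carbon-carbon bond to begin with. The optimised structures have C2-C5 at 1.55 Å at the reactant end of the path and C2-C5 at 2.25 Å at the transition state. The forecast of 2.15 Å for C2-C5 is 0.10 Å shorter than the calculated value and counts as a hit. For the carbon-oxygen bond of the ring, the computed geometries give O7-C4 at 1.37 Å at the reactant end of the path and O7-C4 at 1.82 Å at the transition state. The forecast of 1.90 Å for O7-C4 is 0.08 Å longer than the calculated value and counts as a hit.

Lengths are one yardstick and bond orders another. The charges are IAO charges and the bond orders are of Wiberg's kind, in the IAO basis, at B3LYP-D3(BJ)/def2-SVP. The two ring bonds show C2-C5 with a bond order of 0.33 at the transition state and O7-C4 with a bond order of 0.41. The bonds headed for the ketene and the aldehyde carbonyl show C2-C4 with a bond order of 1.38 and C5-O7 with a bond order of 1.43. C2-C5 has covered 68% of the way to its product bond order, and O7-C4 has covered 61% of the way to its product bond order. The two breaking bonds have made 64% of their change in bond order on average. Along the path the bonds change in one stage. As to the look of the transition state along the path, the blind forecast that the transition state would be central does not hold: the transition state is late.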